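Which number should I quote as the barrier of this step, when one saddle point seems to carry several?

Start with the drawing, before any number: `COc1ccc([C:9](=[O:4])/[CH:2]=[CH:8]\[O:5][C:6](C)=O)cc1>>COc1ccc(/[C:9]([O:4][C:6](C)=O)=[CH:2]/[CH:8]=[O:5])cc1`. C9 carries the methoxyphenyl ring and the ketone oxygen O4, and its neighbour C2 is double-bonded to C8. C8 carries O5, and O5 carries the acetyl carbon C6. On the right-hand side, C6 sits on O4 and C8 is an aldehyde carbon. The bond O4-C6 forms and the bond O5-C6 breaks. C9-C2 rises to a double bond, C8-O5 gains double-bond character, and O4-C9 and C2-C8 each drop to a single bond.

As drawn, from left to right, this step is a 1,5-shift of an acyl group between the two oxygens of an enol ester of a 1,3-dicarbonyl compound.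

What might one say from the structures alone? The forecaster pictured O4 adding to C6 in a single transition state. The forecaster reasoned that O4 would be a weak nucleophile and that the ester carbonyl would be a modest electrophile. The forecaster expected the methoxyphenyl group on C9 to make O4 a somewhat better nucleophile. It reasoned that no solvent or catalyst would assist. For the two ends of the step, the forecaster reasoned that both sides would be conjugated enol esters. It expected the product to end somewhat uphill, since the reactant would keep the more stable aryl ketone.

Now we need a convention for the numbers: energies are given in electronic energy at ωB97M-V/def2-TZVP//B3LYP-D3(BJ)/def2-SVP in the gas phase, unless something else is named, and a barrier is counted from the reactant at its lowest located minimum. The bare saddle point then stands at a barrier of 16.2 kcal/mol in electronic energy above the reactant at its lowest located minimum at ωB97M-V/def2-TZVP//B3LYP-D3(BJ)/def2-SVP in the gas phase. The blind forecast of 29.0 kcal/mol for the barrier in electronic energy above the reactant at its lowest located minimum at ωB97M-V/def2-TZVP//B3LYP-D3(BJ)/def2-SVP in the gas phase was 12.8 kcal/mol too high.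

That is your first number, and the others come one kind of energy at a time. Zero-point energy comes in next, and the step then has a barrier of 15.8 kcal/mol in electronic energy with zero-point energy above the reactant at its lowest located minimum at ωB97M-V/def2-TZVP//B3LYP-D3(BJ)/def2-SVP in the gas phase. Enthalpy is the next kind, with a barrier of 15.1 kcal/mol in enthalpy above the reactant at its lowest located minimum at ωB97M-V/def2-TZVP//B3LYP-D3(BJ)/def2-SVP in the gas phase. Going from electronic energy to enthalpy at B3LYP-D3(BJ)/def2-SVP in the gas phase lowers the barrier, counted from the reactant at its lowest located minimum, by 1.1 kcal/mol.

The free energy of activation is the difference in Gibbs free energy between the saddle point and the reactant, the quantity that enters the rate of a step. Going from electronic energy to free energy (harmonic, 1 atm) at B3LYP-D3(BJ)/def2-SVP in the gas phase raises the barrier, counted from the reactant at its lowest located minimum, by 1.3 kcal/mol. The step then has a barrier of 17.5 kcal/mol in free energy (harmonic, 1 atm) above the reactant at its lowest located minimum at ωB97M-V/def2-TZVP//B3LYP-D3(BJ)/def2-SVP in the gas phase.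

The treatment of the low modes is the next choice. Handled after Grimme, the step has a barrier of 16.8 kcal/mol in free energy (low modes after Grimme, 1 atm) above the reactant at its lowest located minimum at ωB97M-V/def2-TZVP//B3LYP-D3(BJ)/def2-SVP in the gas phase. Going from electronic energy to free energy (low modes after Grimme, 1 atm) at B3LYP-D3(BJ)/def2-SVP in the gas phase moves the barrier, counted from the reactant at its lowest located minimum, by 0.6 kcal/mol, which counts as about the same.

The standard state is the last choice. The harmonic route then gives a barrier of 17.5 kcal/mol in free energy (harmonic, 1 M) above the reactant at its lowest located minimum at ωB97M-V/def2-TZVP//B3LYP-D3(BJ)/def2-SVP in the gas phase. The route after Grimme gives a barrier of 16.8 kcal/mol in free energy (low modes after Grimme, 1 M) above the reactant at its lowest located minimum at ωB97M-V/def2-TZVP//B3LYP-D3(BJ)/def2-SVP in the gas phase.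

So whichever number you quote, name its kind with it. Last comes where the step leads.

The path ends with a reaction energy in electronic energy between the minima at the two ends of the path at ωB97M-V/def2-TZVP//B3LYP-D3(BJ)/def2-SVP in the gas phase that comes to 1.0 kcal/mol. The same path shows a reaction energy in electronic energy between the minima at the two ends of the path at B3LYP-D3(BJ)/def2-SVP in the gas phase that comes to -0.1 kcal/mol. The two sides have a reaction energy in electronic energy between the separate, relaxed molecules of the two sides at ωB97M-V/def2-TZVP//B3LYP-D3(BJ)/def2-SVP in the gas phase that comes to 2.9 kcal/mol. The blind forecast of 3.0 kcal/mol for the reaction energy in electronic energy between the separate, relaxed molecules of the two sides at ωB97M-V/def2-TZVP//B3LYP-D3(BJ)/def2-SVP in the gas phase was 0.1 kcal/mol too high, which counts as a hit.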